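Two bonds have to be made in `C[C:2]#[N+:7][CH2-:4].C[C:6]#[C:8]c1ccc(Cl)cc1>>C[C:2]1=[N:7][CH2:4][C:6](C)=[C:8]1c1ccc(Cl)cc1`, C2-C8 and C4-C6, and none has to be broken. The step drawn here, read from left to right, is a 1,3-dipolar cycloaddition of a nitrile ylide to an alkyne. The nitrile ylide `C[C:2]#[N+:7][CH2-:4]` offers a chain of three atoms: C2 bears a methyl group and is triply bonded to N7, which carries the formal positive charge, and N7 is singly bonded to C4, a methylene end with the formal negative charge. The alkyne `C[C:6]#[C:8]c1ccc(Cl)cc1` is internal: C6 bears a methyl group and C8 a para-chlorophenyl group. The new bonds pair the methyl-bearing ylide carbon C2 with the aryl-bearing alkyne carbon C8, and the methylene carbon C4 with the methyl-bearing alkyne carbon C6. C8-C6 drops to a double bond, and the triple bond at C2 and N7 becomes a carbon-nitrogen double bond. The product `C[C:2]1=[N:7][CH2:4][C:6](C)=[C:8]1c1ccc(Cl)cc1` contains a new five-membered ring of C2, N7, C4, C6 and C8, and it carries no formal charges. The geometries come from B3LYP-D3(BJ)/def2-SVP; the barriers, electronic energies in the gas phase, count from the separated molecules. Between B3LYP-D3(BJ)/def2-SVP and B3LYP-D3(BJ)/def2-TZVP this step's barrier moves by +1.8 kcal/mol: from 6.3 kcal/mol to 8.1 kcal/mol. Computed alike, 415 steps of its class show a median move of +1.6 kcal/mol; eight of ten moves range from +1.3 kcal/mol to +2.2 kcal/mol: this step lies inside that span. On a next step computed alike the B3LYP-D3(BJ)/def2-SVP barrier and the class's median together estimate the barrier that B3LYP-D3(BJ)/def2-TZVP would give, allowance 0.6 kcal/mol: in the class itself that held for eight of ten or more of the steps. On this step itself the barrier at B3LYP-D3(BJ)/def2-SVP lies 1.8 kcal/mol from the one at B3LYP-D3(BJ)/def2-TZVP; the median added brings it to 7.9 kcal/mol, 0.2 kcal/mol away: within the allowance. The 415 steps counted include this step.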